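`Cc1cc[c:6]([N:7]=[N+:8]=[N-:4])[n:2]n1`

Notes, reacting atoms first. C6 carries the azide chain, and N2, the ring nitrogen bonded to C6, stands right beside it: `Cc1cc[c:6]([N:7]=[N+:8]=[N-:4])[n:2]n1>>Cc1cc[c:6]2[n:7][n:8][n:4][n:2]2n1`. The step drawn here, read from left to right, is an azide-tetrazole ring closure.

Left side: a six-membered ring of four carbons and two adjacent nitrogens, N2 and an unlabelled neighbour. A methyl group sits on the ring carbon bonded to that unlabelled nitrogen. The chain runs from C6 through N7 and N8 to N4, with a formal plus on N8 and a formal minus on the terminal N4. N2 carries no substituent, and N4 has N8 as its sole partner.

Right side: a fused two-ring system with no formal charges. The new five-membered ring holds C6, N7, N8, N4 and N2, one carbon and four nitrogens, and it shares the atoms C6 and N2 with the six-membered ring. The one new bond is N2-N4, which closes this ring. No bond breaks. C6-N7, drawn single on the left, gains double-bond character as a ring bond on the right. N8-N4 is drawn double on the left and stands as a ring bond on the right. N2 now has three partners: C6, N4 and the unlabelled ring nitrogen.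

The comparison is of electronic energies in the gas phase; the geometries come from B3LYP-D3(BJ)/def2-SVP and stay the same at both levels; reaction energies are differences between the reactant and the product, each at its lowest located minimum. From M06-2X/def2-TZVP to ωB97M-V/def2-TZVP this step's reaction energy goes from -9.0 kcal/mol to -11.5 kcal/mol, a shift of -2.5 kcal/mol. Within the class, over 401 counted steps, the shift has a median of -2.4 kcal/mol, eight of ten from -2.9 kcal/mol to -2.2 kcal/mol; this step, one of those counted, lies inside that span. Given a further step of the class, its reaction energy at M06-2X/def2-TZVP less 2.4 kcal/mol stands for the one at ωB97M-V/def2-TZVP, allowing 0.5 kcal/mol, that span's farthest reach from its median; what the margin covers is the shift's spread among the counted steps, not the error of either level. This step by the rule: -9.0 kcal/mol less 2.4 kcal/mol comes to -11.4 kcal/mol; the calculation at ωB97M-V/def2-TZVP has -11.5 kcal/mol; the difference, 0.1 kcal/mol, is inside the margin.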